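How far along its path does the saddle point lie in this step: `C[C:4]1=[C:7](c2ccccc2)[C@H:6]2[O:10][C:8](=O)[C@:5]1(Cl)[CH:9]=[CH:2]2>>O=[C:8]=[O:10].C[c:4]1[c:5](Cl)[cH:9][cH:2][cH:6][c:7]1-c1ccccc1`?

Start with the bonds. Two bonds have to break, C5-C8 and C6-O10, and no new bond has to form between atoms that were unbonded. Those two cuts split the reactant `CC1=C(c2ccccc2)[C@@H]2C=C[C@@]1(Cl)C(=O)O2` into two molecules, `O=C=O` and `Cc1c(Cl)cccc1-c1ccccc1`. As drawn, from left to right, this step is a retro-Diels-Alder loss of carbon dioxide from the bicyclic adduct of a 2-pyrone and an alkyne.

Now read the reactant atom by atom. C5 and C6 are the two bridgeheads, and three bridges of two atoms each run between them: C4 with C7, C9 with C2, and C8 with O10. Any two of these bridges, with the bridgeheads, make a six-membered ring, so the reactant holds three such rings. Two of the bridges, C4-C7 and C9-C2, are drawn as carbon-carbon double bonds. The remaining bridge is the cyclic ester: C8 carries a carbonyl oxygen and is bonded to C5 and to O10, and O10 is bonded to C6. The two breaking bonds, C5-C8 and C6-O10, lie at the two ends of that ester bridge.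

What stands at these atoms? C5 bears a chlorine atom and no hydrogen, and its carbon neighbours are C4, C9 and C8. C6 bears one hydrogen, and its other neighbours are C7, C2 and O10. Next to C5 stands C4, which bears a methyl group. Next to C6 stands C7, which bears a phenyl group. C9 and C2 bear one hydrogen each.

Now cut the two bonds. C8 and O10 leave with the carbonyl oxygen as carbon dioxide, and O10-C8 rises to a double bond. The six carbons left behind form one ring, in the order C5, C9, C2, C6, C7, C4, and this ring is the benzene ring of the product. C5-C4, C5-C9, C2-C6 and C6-C7 gain double-bond character. C9-C2 and C4-C7, drawn double in the reactant, end as bonds of the benzene ring. Around that ring the chlorine stays on C5, the methyl group on C4 and the phenyl group on C7, three neighbouring carbons in a row, and C6, C2 and C9 each carry one hydrogen.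

Counted from the minimum at the reactant end of the path, the energies are electronic, at B3LYP-D3(BJ)/def2-SVP in the gas phase; how far a bond has come is measured by the share made of its change in Wiberg bond order from end to end of the path. 14.3 kcal/mol is the barrier, -54.5 kcal/mol the reaction energy. At the saddle point C5-C8 measures 1.80 Å (bond order 0.60) and C6-O10 measures 1.89 Å (bond order 0.46). At the saddle point the two breaking bonds have come 40% of their way on the mean; its class, 372 steps computed alike, has a median of 39%, with eight of ten from 36% to 41%: this step lies at the upper edge of that span, within a point of its end. Halved at the median of their reaction energies, -53.4 kcal/mol, these steps show a median of 39% at the saddle points of the more downhill half and of 39% in the other half: within a point of each other: in this class the two halves do not part; this step is of the more downhill half. Its class beside two others computed alike, in the order of their median reaction energies; each gives that median and the median of how far the bonds have come at the saddle points: this step's class, 372 steps: -53.4 kcal/mol, 39%; a 1,3-dipolar cycloaddition of a nitrile oxide to an imine, 49 steps: -33.2 kcal/mol, 24%; a 1,3-shift of a silyl group from nitrogen to oxygen, 162 steps: +4.6 kcal/mol, 52%. In 0 of every 100 steps of this step's class the bond that stands in C5-C8's place is further along at the saddle point than the one in C6-O10's, in 83 the other way round; in 17 the two are level or no call can be made; in this step C6-O10 is the further along. On a next step of this step's class allow for 3 points to either side of the class's median: eight of ten or more of its steps lie within that.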